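The bonds to be made in `CC(=O)[N-:7]/[N+:4](C)=[N:3]/C.c1coc([C:1]#[CH:6])c1>>CC(=O)[N:7]1[N:4](C)[N:3](C)[C:1](c2ccco2)=[CH:6]1` are N3-C1 and N7-C6, while N3-N4 drops to a single bond and C1-C6 drops to a double bond. The first partner, `C/[N:3]=[N+:4](\C)[N-:7]C(C)=O`, is an open chain of three nitrogen atoms. N7 carries the acetyl group and the formal negative charge, N4 carries a methyl group and the formal positive charge, and N3 carries the other methyl group and is joined to N4 by the drawn double bond. The second partner, `[CH:6]#[C:1]c1ccco1`, is a furan ring with an ethynyl group on a ring carbon next to the oxygen. C1 is the alkyne carbon bonded to the furan ring, and C6 is the terminal alkyne carbon, which bears the hydrogen. The labels pair N3 with C1 and N7 with C6, so the methyl-bearing end of the chain meets the furan-bearing carbon, and the acetyl-bearing end meets the carbon with the hydrogen. The middle nitrogen, N4, receives no new bond: it keeps its methyl group and its link to N7. Every atom of both partners stays in the product, and two molecules become one. The product `CC(=O)[N:7]1[CH:6]=[C:1](c2ccco2)[N:3](C)[N:4]1C` is a neutral five-membered ring of three nitrogen atoms and two carbon atoms. Its ring double bond stands between C1 and C6, with the furan ring on C1 and the hydrogen on C6. How high is the barrier on the way to this ring?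

No structure was relaxed in a solvent: each number there rests on single points at the gas-phase geometries and is set against the gas phase; energies are electronic, at B3LYP-D3(BJ)/def2-SVP, the barrier counted from the complex of the two partners; 0.5 kcal/mol or less counts as about the same. The calculation finds a barrier of 15.7 kcal/mol in the gas phase. With the conductor-like model, acetonitrile raises the barrier by 0.5 kcal/mol; toluene raises it by 0.3 kcal/mol: both count as about the same as in the gas phase. The acetyl group on N7 and the furan ring on C1 stand outside the bonds that change. With SMD, acetonitrile lowers the barrier by 0.2 kcal/mol; toluene lowers it by 0.2 kcal/mol: both count as about the same as in the gas phase. Between the conductor-like model and SMD the barrier differs most for acetonitrile: by 0.7 kcal/mol, SMD's being the lower. The furan ring keeps its drawn bonds from reactant to product. Charges are IAO charges. The labelled atoms are N3, N4 and N7 of the nitrogen chain and C1 and C6 of the alkyne; at them N3-C1 and N7-C6 form, N3-N4 drops to a single bond and C1-C6 drops to a double bond. At the transition state the labelled atoms bear 0.27 e less charge, signs aside, than at the reactant end of the path. In every 100 steps computed alike whose labelled atoms bear over 0.10 e less charge, signs aside, at the transition state, acetonitrile in the conductor-like model lowers the barrier in 31, raises it in 34 and leaves it about the same in 35: this step belongs to the 35 with about the same barrier; in SMD acetonitrile leaves this step's barrier about the same.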